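`[N-:6]=[N+:1]=[O:7].Clc1ccccc1C[C:5]#[CH:3]`

On the alkyne, the reacting atoms are the two carbons of the triple bond: the terminal carbon C3 bears a hydrogen, and C5 bears a methylene group, which joins it to a benzene ring with a chlorine atom on the ring carbon next to the point of attachment. In nitrous oxide, the reacting ends are the terminal nitrogen N6, with a formal negative charge, and the oxygen O7; the central nitrogen N1 has a formal positive charge. The step as drawn is `[N-:6]=[N+:1]=[O:7].Clc1ccccc1C[C:5]#[CH:3]>>Clc1ccccc1C[c:5]1[n:6][n:1][o:7][cH:3]1`. As drawn, from left to right, this step is a 1,3-dipolar cycloaddition of nitrous oxide to an alkyne. Of the two molecules on the left, `[N-:6]=[N+:1]=[O:7]` is a chain of the three atoms N6, N1 and O7, drawn with two double bonds, and `[CH:3]#[C:5]Cc1ccccc1Cl` is the alkyne. On the right stands one molecule, `Clc1ccccc1C[c:5]1[cH:3][o:7][n:1][n:6]1`, with a five-membered ring of C5, N6, N1, O7 and C3. Two bonds are new on the product side: O7-C3 joins the oxygen to the hydrogen-bearing carbon, and N6-C5 joins the terminal nitrogen to the carbon with the methylene group. C3-C5, drawn triple in the alkyne, is drawn as a ring bond. O7-N1 and N1-N6, each drawn double in nitrous oxide, are drawn as ring bonds as well. The product as drawn has no formal charge on N6 or N1. The two reaction energies told here are taken between the separate, relaxed molecules of the two sides, as the product side's energy less the reactant side's; geometries, harmonic frequencies and energies are all computed at B3LYP-D3(BJ)/def2-SVP in the gas phase; in this class two molecules become one. This step has an electronic reaction energy of -45.4 kcal/mol; with zero-point energy it stands at -41.5 kcal/mol: a correction of +3.9 kcal/mol. Joining two molecules into one turns part of their free motion into vibrations; each vibration holds zero-point energy even at absolute zero, and the product side carries more of that energy. For the 22,029 computed steps of whatever class in which two molecules become one, the largest with 28 non-hydrogen atoms, the middle one of the corrections is +4.5 kcal/mol; four in five stay between +3.4 kcal/mol and +5.6 kcal/mol; without a class to go by, the estimate is the electronic reaction energy plus 4.5 kcal/mol, give or take 1.1 kcal/mol. That margin comes from the classes counted, most of them cycloadditions, and holds less often outside them. +3.5 kcal/mol is the median correction of 56 counted steps of this one class; four in five of them lie from +3.2 kcal/mol to +3.9 kcal/mol; this step lies at the upper end of that range. With the class known, add 3.5 kcal/mol to a further step's electronic reaction energy to get the one with zero-point energy, with a margin of 0.4 kcal/mol, that range's farthest reach from its median; the two margins come from how far the corrections scatter; the error of the level itself is in neither. For this step the coarser estimate is -40.9 kcal/mol, the computed value -41.5 kcal/mol: 0.6 kcal/mol away, inside the coarser rule's margin of 1.1 kcal/mol. With the class's median instead, -45.4 kcal/mol plus 3.5 kcal/mol makes -41.9 kcal/mol, 0.4 kcal/mol away from the computed -41.5 kcal/mol, inside the class's margin of 0.4 kcal/mol; the nearer estimate is the class's.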